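Which groups sit on or next to the reacting atoms of `C[C:4]#[N+:1][O-:9].CO[C:3]1=[CH:6]CCC1=O>>CO[C@@:3]12C(=O)CC[C@@H:6]1[O:9][N:1]=[C:4]2C`? In the nitrile oxide `C[C:4]#[N+:1][O-:9]`, C4 carries a methyl group and is drawn with a triple bond to N1. N1 bears a formal positive charge and carries O9, which bears a formal negative charge. In the cyclopentenone `CO[C:3]1=[CH:6]CCC1=O`, C3 carries a methoxy group and stands next to the ketone carbonyl carbon, while C6 carries one hydrogen and stands next to a ring methylene. C3 and C6 are joined by the double bond of a five-membered carbocycle.

Which bonds does the product demand? Reading the product `CO[C@@:3]12C(=O)CC[C@@H:6]1[O:9][N:1]=[C:4]2C`, two bonds form: C4-C3 and O9-C6. C3-C6 drops to a single bond, and C4-N1 drops to a double bond. All of this belongs to one step.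

Which end of one partner meets which end of the other? C4, the carbon with the methyl group, bonds to C3, the carbon with the methoxy group. O9 bonds to C6, the carbon with the hydrogen. As drawn in the product, C3 has no hydrogen: its four neighbours are the methoxy oxygen, the ketone carbonyl carbon, C4 and C6. C6 keeps its hydrogen.

What does the new ring look like? A five-membered ring runs from C3 to C4, N1, O9 and C6 and back to C3, and it shares C3-C6 with the carbocycle. The nitrogen is double-bonded to C4 and singly bonded to O9. The formal charges of the nitrile oxide are gone from the drawn product.

What shape lies between the two ends of the path? At the transition state, the reacting atoms form a ring of five atoms.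

No structure was relaxed in a solvent: each number there rests on single points at the gas-phase geometries and is set against the gas phase; energies are electronic, at B3LYP-D3(BJ)/def2-SVP, the barrier counted from the complex of the two partners; 0.5 kcal/mol or less counts as about the same. The calculation gives this cycloaddition a barrier of 21.1 kcal/mol in the gas phase.

For acetonitrile, the conductor-like model lowers the barrier by 0.3 kcal/mol; SMD lowers it by 0.1 kcal/mol: both count as about the same as in the gas phase. For toluene, the conductor-like model lowers the barrier by 0.2 kcal/mol; SMD raises it by 0.6 kcal/mol: the first counts as about the same as in the gas phase. Between the two solvents in the conductor-like model the barrier differs by 0.1 kcal/mol, which counts as about the same.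

Charges are IAO charges. The labelled atoms are C3 and C6 of the drawn ring double bond, C4 and N1 of the drawn triple bond, and O9 on N1; at them C4-C3 and O9-C6 form, C3-C6 drops to a single bond and C4-N1 drops to a double bond. The labelled atoms bear 0.26 e less charge, whatever its sign, at the transition state than at the reactant end of the path. In every 100 steps computed alike whose labelled atoms bear over 0.10 e less charge, signs aside, at the transition state, acetonitrile in the conductor-like model lowers the barrier in 31, raises it in 34 and leaves it about the same in 35: this step belongs to the 35 with about the same barrier; in SMD acetonitrile leaves this step's barrier about the same.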